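In the diene `[CH2:8]=[CH:6]/[CH:9]=[CH:3]\Cl` a chlorine sits on the terminal carbon C3, while the other terminus, C8, is a plain methylene end. In the dienophile `[CH2:1]=[C:2](F)C(=O)OC` the alkene carbon C2 bears both a fluorine and the methyl ester group, and C1 is again a methylene end. The drawn product `COC(=O)[C@@:2]1(F)[CH2:1][CH2:8][CH:6]=[CH:9][C@@H:3]1Cl` is a cyclohexene. The bonds C8-C1 and C3-C2 form, and C6-C9 rises to a double bond. C8-C6, C9-C3 and C1-C2 each drop to a single bond. The chlorinated carbon is thus joined to the carbon carrying fluorine and ester. The reacting atoms form a ring of six at the transition state, which is endo with the diene s-cis.

From the structures alone, the forecaster reasoned that the substituents should pull the barrier in opposite directions. The ester was expected to make the dienophile more reactive than an unsubstituted one. The forecaster thought that the groups gathered on C2 and C3 would give part of that advantage back, and that the chlorine would make the diene somewhat less reactive. For the reaction energy, the forecaster argued that trading two pi bonds for two sigma bonds should release a great deal of energy. It reasoned that neighbouring halogenated carbons in the product would take some of this away, and that the ester's lost conjugation with the alkene would do the same.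

Quoting an energy requires a convention: what follows is electronic energy at ωB97M-V/def2-TZVP on geometries from B3LYP-D3(BJ)/def2-SVP in the gas phase wherever nothing else is named, with each barrier counted from the separated molecules. For the saddle point the calculation gives a barrier in electronic energy above the separated molecules at ωB97M-V/def2-TZVP//B3LYP-D3(BJ)/def2-SVP in the gas phase that comes to 25.5 kcal/mol. The blind forecast of 21.0 kcal/mol for the barrier in electronic energy above the separated molecules at ωB97M-V/def2-TZVP//B3LYP-D3(BJ)/def2-SVP in the gas phase lies 4.5 kcal/mol under the calculated value. Across the whole step the result is a reaction energy in electronic energy between the separate, relaxed molecules of the two sides at ωB97M-V/def2-TZVP//B3LYP-D3(BJ)/def2-SVP in the gas phase that comes to -47.0 kcal/mol. On the energy balance, the blind forecast of -36.0 kcal/mol for the reaction energy in electronic energy between the separate, relaxed molecules of the two sides at ωB97M-V/def2-TZVP//B3LYP-D3(BJ)/def2-SVP in the gas phase lies 11.0 kcal/mol over the calculated value.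

The same saddle point can be counted from another starting point. The two partners form a complex, and from it the climb is a barrier in electronic energy above the complex of the two partners at ωB97M-V/def2-TZVP//B3LYP-D3(BJ)/def2-SVP in the gas phase that comes to 26.7 kcal/mol. At the level of the geometry itself, counted from the complex of the two partners the barrier in electronic energy at B3LYP-D3(BJ)/def2-SVP in the gas phase is 3.8 kcal/mol higher than counted from the separated molecules. The depth of the complex is no sharp number here: in a double-zeta basis close partners borrow each other's basis functions, and that lowers both the complex and the transition state by a few kcal/mol against the separated molecules.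

The remaining choice is the level of theory applied to fixed geometries: on the geometries optimised at B3LYP-D3(BJ)/def2-SVP, the saddle point's and those of the minima on both sides, the barrier in electronic energy above the separated molecules in the gas phase comes to 16.9 kcal/mol at B3LYP-D3(BJ)/def2-SVP, 27.3 kcal/mol at B3LYP/6-31G(d), 20.4 kcal/mol at M06-2X/6-31G(d), 19.2 kcal/mol at PBE0-D3(BJ)/def2-TZVP and 25.5 kcal/mol at ωB97M-V/def2-TZVP. Set against the geometry's own level, going from B3LYP-D3(BJ)/def2-SVP to PBE0-D3(BJ)/def2-TZVP//B3LYP-D3(BJ)/def2-SVP, in electronic energy in the gas phase, raises the barrier, counted from the separated molecules, by 2.3 kcal/mol. Likewise, going from B3LYP-D3(BJ)/def2-SVP to M06-2X/6-31G(d)//B3LYP-D3(BJ)/def2-SVP, in electronic energy in the gas phase, raises the barrier, counted from the separated molecules, by 3.6 kcal/mol. Finally, going from B3LYP-D3(BJ)/def2-SVP to B3LYP/6-31G(d)//B3LYP-D3(BJ)/def2-SVP, in electronic energy in the gas phase, raises the barrier, counted from the separated molecules, by 10.4 kcal/mol.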